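What do the drawn structures alone tell? The diene `[CH2:5]=[CH:6][C:4](=[CH2:9])Br` carries a bromine on C4, an inner carbon flanked by the methylene end C9 and by C6, which leads on to the other methylene end C5. The partner `[CH2:2]=[CH:3]C=O` carries an aldehyde group on C3, and C2 is its free methylene end. Two bonds form, C5-C2 and C9-C3, and a six-membered ring closes. C5-C6, C4-C9 and C2-C3 drop to single bonds, and C6-C4 rises to a double bond in the product `O=C[C@@H:3]1[CH2:2][CH2:5][CH:6]=[C:4](Br)[CH2:9]1`, where the bromine stands on that ring double bond and the aldehyde group on C3. At the saddle point the reacting atoms form a ring of six atoms, in the endo shape, with the aldehyde's carbonyl group s-cis to the reacting C2-C3 double bond.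

How high would one set the climb without a computer? The forecaster reasoned that the aldehyde group makes its alkene electrophilic and so speeds the addition. It thought that the bromine would only mildly perturb the diene. The barrier was therefore expected to be that of an ordinary uncatalysed addition of this kind. For the reaction energy, the forecaster argued that two pi bonds are traded for two sigma bonds, so that the step should release much energy. It expected the lost conjugation between aldehyde and alkene to temper this slightly.

Before any number, what has to be fixed is its convention: energies are given in electronic energy at ωB97M-V/def2-TZVP//B3LYP-D3(BJ)/def2-SVP in the gas phase, unless something else is named, and a barrier is counted from the separated molecules. The saddle point then stands at a barrier in electronic energy above the separated molecules at ωB97M-V/def2-TZVP//B3LYP-D3(BJ)/def2-SVP in the gas phase that comes to 17.3 kcal/mol. The blind forecast of 18.0 kcal/mol for the barrier in electronic energy above the separated molecules at ωB97M-V/def2-TZVP//B3LYP-D3(BJ)/def2-SVP in the gas phase was 0.7 kcal/mol too high, which counts as a hit. Across the whole step the calculation finds a reaction energy of -46.8 kcal/mol in electronic energy between the separate, relaxed molecules of the two sides at ωB97M-V/def2-TZVP//B3LYP-D3(BJ)/def2-SVP in the gas phase. On that quantity, the blind forecast of -38.0 kcal/mol for the reaction energy in electronic energy between the separate, relaxed molecules of the two sides at ωB97M-V/def2-TZVP//B3LYP-D3(BJ)/def2-SVP in the gas phase was 8.8 kcal/mol too high.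

Is this the only barrier of this saddle point? Which kind of energy is meant has to be known. With the vibrations counted at rest, the same climb is a barrier in electronic energy with zero-point energy above the separated molecules at ωB97M-V/def2-TZVP//B3LYP-D3(BJ)/def2-SVP in the gas phase that comes to 19.3 kcal/mol. Next comes a barrier in enthalpy above the separated molecules at ωB97M-V/def2-TZVP//B3LYP-D3(BJ)/def2-SVP in the gas phase that comes to 18.4 kcal/mol. The step to free energy yields a barrier in free energy (harmonic, 1 atm) above the separated molecules at ωB97M-V/def2-TZVP//B3LYP-D3(BJ)/def2-SVP in the gas phase that comes to 32.4 kcal/mol. How are the softest vibrations handled? In the treatment after Grimme each vibration's entropy lies between that of a harmonic oscillator and that of a free rotor, closer to the rotor the softer the vibration, while zero-point energy and enthalpy stay harmonic. That treatment leads to a barrier in free energy (low modes after Grimme, 1 atm) above the separated molecules at ωB97M-V/def2-TZVP//B3LYP-D3(BJ)/def2-SVP in the gas phase that comes to 32.8 kcal/mol. With the other standard state it becomes a barrier in free energy (low modes after Grimme, 1 M) above the separated molecules at ωB97M-V/def2-TZVP//B3LYP-D3(BJ)/def2-SVP in the gas phase that comes to 30.9 kcal/mol.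

And from where is the count taken? The two partners can form a complex, and from there the calculation has a barrier in electronic energy above the complex of the two partners at ωB97M-V/def2-TZVP//B3LYP-D3(BJ)/def2-SVP in the gas phase that comes to 17.2 kcal/mol. In free energy the same starting point brings a barrier in free energy (harmonic, 1 atm) above the complex of the two partners at ωB97M-V/def2-TZVP//B3LYP-D3(BJ)/def2-SVP in the gas phase that comes to 22.1 kcal/mol.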